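How much does the barrier of a step like this one depend on the kind of calculation, and what do I allow for on the next step of its kind?

Begin with the drawing, `C/[C:1](C(=O)O)=[C:9](/[OH:7])[CH:5]=O>>[H]/[O+:7]=[C-:9]\[C:1](C)(C(=O)O)[CH:5]=O`, and with what sits on the reacting atoms. C1 carries a methyl group and a carboxylic acid group and is joined by a double bond to C9. C9 carries the hydroxyl oxygen O7, which makes the reactant an enol, and also the formyl group whose carbon is C5. In this step a carbon-carbon bond forms, a carbon-carbon bond breaks, a carbon-oxygen single bond becomes a double bond and a carbon-carbon double bond becomes a single bond; the steps of its class, steps that start from one molecule, taken from a public data set and computed anew, all share this pattern of bonds between the same elements. For the class it counts which bonds change and which of them share an atom, nothing else in the molecule; no member has more than 10 non-hydrogen atoms.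

Now follow the labels. The formyl group passes from C9 to its neighbour C1: C1-C5 forms and C9-C5 breaks. At the saddle point C1, C5 and C9 form a three-membered ring, with O7 outside it. C9-C1 drops to a single bond, and C9-O7 rises to a double bond. Reactant and product are isomers. In the product C1 bears four carbon groups: the methyl, the carboxylic acid, the formyl group and C9. C9 is bonded to C1 and O7 alone and carries a formal negative charge, while O7, still bearing its hydrogen, carries a formal positive charge.

Geometries from B3LYP-D3(BJ)/def2-SVP; on them electronic energies in the gas phase, barriers from the minimum at the reactant end of the path. The barrier of this step: 64.3 kcal/mol at M06-2X/def2-TZVP; 62.8 kcal/mol at ωB97M-V/def2-TZVP; the move, -1.5 kcal/mol. That move has a median of -1.0 kcal/mol in its class (73 steps computed alike) and runs from -1.7 kcal/mol to 0.0 kcal/mol in eight of ten: this step lies inside that span. The barrier at ωB97M-V/def2-TZVP of a next step computed alike is estimated by its barrier at M06-2X/def2-TZVP with the class's median added, give or take 1.0 kcal/mol: in the class itself that held for eight of ten or more of the steps. On this step itself the barrier at M06-2X/def2-TZVP lies 1.5 kcal/mol from the one at ωB97M-V/def2-TZVP; the median added brings it to 63.3 kcal/mol, 0.5 kcal/mol away: within the allowance. This step is itself among the 73 steps counted.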